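In `COC(=O)[N-:4]/[N+:9](C)=[N:5]/C.C[Se][CH:2]=[CH2:1]>>COC(=O)[N:4]1[N:9](C)[N:5](C)[C@@H:2]([Se]C)[CH2:1]1` two bonds have to be made: N5-C2 and N4-C1. Each atom keeps its old neighbours in the drawing. C2-C1 drops to a single bond, and N5-N9 drops to a single bond. N4, N9, N5, C2 and C1 end up in a ring of five atoms, with the methylseleno group on C2 and the methoxycarbonyl group on N4. The step drawn here, read from left to right, is a 1,3-dipolar cycloaddition of an azimine to an alkene. The calculated transition state is the exo one, with the methylseleno group as the reference.

A sceptic asks what is being quoted before trusting any figure. How high is the barrier of this step, in which kind of energy, and counted from which starting point? The figure needs a convention: barriers are counted from the separated molecules; unless something else is named they are given in electronic energy, in the gas phase, at ωB97M-V/def2-TZVP//B3LYP-D3(BJ)/def2-SVP. In the calculation the step has a barrier of 11.5 kcal/mol in electronic energy above the separated molecules at ωB97M-V/def2-TZVP//B3LYP-D3(BJ)/def2-SVP in the gas phase.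

That figure is bare electronic energy, and what has to be known next is what the vibrations do to it. With zero-point energy included, the step carries a barrier of 13.0 kcal/mol in electronic energy with zero-point energy above the separated molecules at ωB97M-V/def2-TZVP//B3LYP-D3(BJ)/def2-SVP in the gas phase. What of enthalpy? The computed step has a barrier of 12.3 kcal/mol in enthalpy above the separated molecules at ωB97M-V/def2-TZVP//B3LYP-D3(BJ)/def2-SVP in the gas phase. Is free energy a different matter? For the harmonic treatment the calculation assigns the step a barrier of 26.8 kcal/mol in free energy (harmonic, 1 atm) above the separated molecules at ωB97M-V/def2-TZVP//B3LYP-D3(BJ)/def2-SVP in the gas phase. How much rests on the handling of the low modes? Handled another way, they leave the step with a barrier of 27.3 kcal/mol in free energy (low modes after Grimme, 1 atm) above the separated molecules at ωB97M-V/def2-TZVP//B3LYP-D3(BJ)/def2-SVP in the gas phase.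

One more choice remains. A standard state is the reference concentration at which each dissolved species is taken to be present when its free energy is quoted. With the molar standard state, the harmonic treatment yields a barrier of 24.9 kcal/mol in free energy (harmonic, 1 M) above the separated molecules at ωB97M-V/def2-TZVP//B3LYP-D3(BJ)/def2-SVP in the gas phase. The low-mode treatment yields a barrier of 25.4 kcal/mol in free energy (low modes after Grimme, 1 M) above the separated molecules at ωB97M-V/def2-TZVP//B3LYP-D3(BJ)/def2-SVP in the gas phase.

Every figure so far counts from the separated molecules. Yet the two molecules can meet in a complex, and then the question is where the count starts. Taken from that complex, the step has a barrier of 21.2 kcal/mol in electronic energy above the complex of the two partners at ωB97M-V/def2-TZVP//B3LYP-D3(BJ)/def2-SVP in the gas phase. The free-energy counterpart, with the low-mode treatment, is a barrier of 22.9 kcal/mol in free energy (low modes after Grimme, 1 atm) above the complex of the two partners at ωB97M-V/def2-TZVP//B3LYP-D3(BJ)/def2-SVP in the gas phase. How far apart do the two starting points lie? Counted from the complex of the two partners the barrier in electronic energy at B3LYP-D3(BJ)/def2-SVP in the gas phase is 13.2 kcal/mol higher than counted from the separated molecules. One caution: in a basis of this size each partner borrows the other's basis functions once the two are close, which lowers the complex and the transition state by a few kcal/mol against the separated molecules (basis-set superposition).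

Where does the step lead? The step shows a -30.4 kcal/mol reaction energy in electronic energy between the minima at the two ends of the path at B3LYP-D3(BJ)/def2-SVP in the gas phase. The step has a -35.0 kcal/mol reaction energy in electronic energy between the minima at the two ends of the path at ωB97M-V/def2-TZVP//B3LYP-D3(BJ)/def2-SVP in the gas phase.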